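`C#CC[NH:6]c1nc(Nc2ccccc2)nc[c:1]1[Br:4].[Cu:3]<-1(<-[n]2ccccc2-c2[n]1cccc2)[N:2]1CCCC1=[O:5]`

The organic partner, a bromopyrimidine, carries bromine Br4 on ring carbon C1, and here it meets a copper complex of bipyridine and pyrrolidinone: `C#CC[NH:6]c1nc(Nc2ccccc2)nc[c:1]1[Br:4].[Cu:3]<-1(<-[n]2ccccc2-c2[n]1cccc2)[N:2]1CCCC1=[O:5]>>[Cu:3]<-1([Br:4])(<-[n]2c(cccc2)-c2[n]1cccc2)([N:2]1CCCC1=[O:5])[c:1]1c([NH:6]CC#C)nc(nc1)Nc1ccccc1`. The ring carbon beside C1 holds a secondary amine, which bears H6 and a propargyl group, and an anilino group sits on the carbon between the ring nitrogens. The step is the cleavage of an aryl-halogen bond at a neutral copper complex, an oxidative addition. In the drawing the propargyl and anilino groups keep their places on the pyrimidine, and attention belongs to C1, Br4 and the copper atom Cu3. As the drawing has it, Cu3-C1 and Cu3-Br4 form while C1-Br4 breaks. The geometries and energies are those of OrbMol v2 (a neural network potential). The ligands on Cu3 at the start include bipyridine and a deprotonated pyrrolidinone. Atom N2 is the ring nitrogen of the pyrrolidinone, bonded to Cu3, and O5 is the carbonyl oxygen on the carbon next to N2. At the finish Cu3 carries C1, Br4, N2 and the bipyridine nitrogens.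

The drawing leaves several matters open. Do the partners begin as separate molecules or as an assembly? At the start the two molecules lie together as a single complex. The aryl halide is not yet bound to Cu3 at the start, and its approach is part of the climb. Which spin state applies along the path? The complex was treated as a singlet throughout. How far does the carbon-bromine separation stretch before the bond is gone? C1-Br4 goes from 1.88 Å at the outset to 2.30 Å at the top and to 2.89 Å at the finish. How does the new carbon-copper bond settle? At the top Cu3-C1 is 2.00 Å, at the finish 1.90 Å. What happens to the bromine on copper after the top? Cu3-Br4 runs from 2.35 Å at the top to 2.29 Å at the finish. Does the pyrrolidinone nitrogen move on copper as well? Cu3-N2 is 2.01 Å at the top and 1.90 Å at the finish. How does the angle at copper open around the departing bromine? The angle C1-Cu3-Br4 is 63° at the top and 87° at the finish. How does the pyrrolidinone nitrogen sit against the new aryl carbon? At the top the angle N2-Cu3-C1 is 99°, at the finish 87°. Does the contact between the amine hydrogen and the carbonyl oxygen survive the transfer? The contact H6···O5 keeps the value 2.0 Å from start to end.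

What does the step demand, and where does it end? OrbMol v2 imitates ωB97M-V/def2-TZVPD; a small network taught at that level on similar steps corrected its electronic energies. The electronic energies hold no zero-point energy. The zero is the starting form, with gas-phase electronic energy, if nothing else is said. The step requires a climb of 30.6 kcal/mol in electronic energy to the saddle point and carries a barrier that comes to 28.6 kcal/mol in free energy (298 K, one atmosphere, low modes after Grimme). A single arrangement and conformer of the partners was followed, and a lower one may exist. The step ends 25.3 kcal/mol above its start in electronic energy. In free energy at 298 K the end lies at 23.3 kcal/mol against the start. Thermal terms were taken from the uncorrected potential. The profile also holds 5.3 kcal/mol in electronic energy for the reverse step. Only this step of the cycle was computed. Copper holds one nitrogen of the chelating ligand only loosely at the end of this step.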